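Begin at the reactant end of the path, before any bond has started to change. You have the whole step in front of you, with labels on the four carbons that take part: `O[C@H:8]1[CH:7]=[CH:9][CH2:4]1>>O/[CH:8]=[CH:7]/[CH:9]=[CH2:4]`. As drawn, from left to right, this step is an electrocyclic ring opening of a cyclobutene.

Look at the left-hand side with me. What is the starting molecule? It is `O[C@H:8]1[CH:7]=[CH:9][CH2:4]1`, a cyclobutene with one hydroxyl group on it. Count the ring and you find four carbons, a four-membered ring. Now walk round it using the labels: C8, C7, C9, C4, and back to C8. C7 and C9 share the ring's one double bond, and each carries one hydrogen. C4 is a methylene carbon, bonded to C9 and to C8.

And C8? This is the carbon to watch. It bears one hydrogen and the hydroxyl group, and it is drawn as a stereocentre with a defined configuration. Which groups stand on or next to the reacting atoms, then? The hydroxyl group stands directly on C8, and it is the one substituent in the molecule. C7 stands next to C8 and C4 stands next to C8 on the other side, and both carry hydrogen alone, as does C9.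

What do you find on the right-hand side? The product is `[CH2:4]=[CH:9]/[CH:7]=[CH:8]/O`, an open chain of four carbons, running C8, C7, C9, C4. The hydroxyl group is still on C8, now at one end of the chain, and C4 is a methylene group at the other end. The chain has two double bonds, one between C8 and C7, the other between C9 and C4. The double bond at C8 is drawn trans, with the hydroxyl group and C9 on opposite sides.

Which bonds change? Compare the two sides atom by atom. C8-C4 breaks, and that is the one link of the ring that is lost. No new link between atoms forms. C8-C7 rises to a double bond. C9-C4 rises to a double bond. C7-C9 drops to a single bond. The oxygen stays on C8 throughout, and the drawn stereocentre at C8 is absent from the product, where C8 is a double-bond carbon with one hydrogen.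

Energies are electronic, at B3LYP-D3(BJ)/def2-SVP in the gas phase, counted from the minimum at the reactant end of the path; how far a bond has come means the share made of its change in Wiberg bond order between the path's two ends. The barrier comes to 23.8 kcal/mol, the reaction energy to -14.2 kcal/mol. The saddle point has C8-C4 at 2.12 Å (bond order 0.55). The breaking bond has come 47% of its way at the saddle point; the 210 steps of its class computed alike show a median of 45%, eight of ten between 41% and 49%: this step lies inside that span. Halved at the median of their reaction energies, -9.5 kcal/mol, these steps show a median of 46% at the saddle points of the more downhill half and of 43% in the other half: 3 points apart, the more downhill half the further along, but step by step no tie bears it out (a correlation of +0.08 between reaction energy and progress): in this class the two halves do not part clearly; this step is of the more downhill half. Its class beside two others computed alike, in the order of their median reaction energies; each gives that median and the median of how far the bonds have come at the saddle points: a diimide reduction of an alkene, 222 steps: -71.4 kcal/mol, 21%; a hetero-Diels-Alder reaction of a diene with a heterodienophile, 614 steps: -15.4 kcal/mol, 43%; this step's class, 210 steps: -9.5 kcal/mol, 45%. In this step's class the bonds have come within 4 points of the class's median in eight of ten or more of the steps: so much to allow for on a next step of the class.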